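`O=[C:6]=[CH:1]Cl.C[CH:4]=[O:2]`

Two structures, one change: the chlorine on C1 of `O=C=CCl` is replaced by a fluorine in `O=C=CF`, and the partner `CC=O` stays as it is. What has to be known first is where that change sits relative to the reacting atoms. The chloro member runs as `O=[C:6]=[CH:1]Cl.C[CH:4]=[O:2]>>C[C@H:4]1[C@H:1](Cl)[C:6](=O)[O:2]1`, and the fluoro member as `O=[C:6]=[CH:1]F.C[CH:4]=[O:2]>>C[C@@H:4]1[C@@H:1](F)[C:6](=O)[O:2]1`. C1-C4 forms and C6-O2 forms, while C1-C6 drops to a single bond and C4-O2 drops to a single bond. The products `C[C@@H:4]1[O:2][C:6](=O)[C@H:1]1Cl` and `C[C@H:4]1[O:2][C:6](=O)[C@@H:1]1F` each carry a four-membered ring. The halogen therefore stands directly on an atom that gains a bond, and its neighbour C6 gains the other new bond.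

Two questions are open. Does this swap touch the barrier at all, and by how much? And what do the two transition states look like, bond by bond?

The barrier comes first, and a convention is needed before any energy can be read: barriers are counted from the separated molecules; unless something else is named they are given in electronic energy, in the gas phase, at ωB97M-V/def2-TZVP//B3LYP-D3(BJ)/def2-SVP. In the calculation, from the fluoro member to the chloro member the barrier in electronic energy above the separated molecules at ωB97M-V/def2-TZVP//B3LYP-D3(BJ)/def2-SVP in the gas phase goes up by 5.1 kcal/mol, from 11.7 kcal/mol to 16.8 kcal/mol.

A barrier is a single energy, and it says nothing about geometry. The halogen stands on C1. How long, then, is C1-C4 in each optimised structure? Here C1-C4 at the transition state of the chloro member, 2.44 Å, is shorter than that bond at the transition state of the fluoro member, 2.48 Å. The other new bond has C6 at one end, the neighbour of C1. What does the same question give for C6-O2? At that bond, C6-O2 at the transition state of the fluoro member, 1.75 Å, is longer than that bond at the transition state of the chloro member, 1.67 Å.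

Distances alone leave open how much bonding has developed, and a second convention is needed here: by bond order is meant the Wiberg bond order in the IAO basis, at B3LYP-D3(BJ)/def2-SVP. How far have the two forming bonds come? In the computed structures, the mean share of their change in bond order that the two forming bonds have made at the transition state of the fluoro member, 32%, is smaller than that at the transition state of the chloro member, 38%. Where does that place the saddle point along the step? For this pair, the transition state is early in both members. How evenly do the two bonds change? On that count, the synchronicity at the transition state of the fluoro member, 0.73, and that at the transition state of the chloro member, 0.71, are about the same.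

Where does each step end? Between the two sides of the reaction, the reaction energy in electronic energy between the separate, relaxed molecules of the two sides at ωB97M-V/def2-TZVP//B3LYP-D3(BJ)/def2-SVP in the gas phase for the chloro member, -38.1 kcal/mol, is higher than that for the fluoro member, -45.0 kcal/mol.

And what of the barriers at the geometry's own level? The calculation has an answer there too: the barrier in electronic energy above the separated molecules at B3LYP-D3(BJ)/def2-SVP in the gas phase for the fluoro member, 7.6 kcal/mol, is lower than that for the chloro member, 12.2 kcal/mol.

Does the C6-O2 distance at the transition state go along with the barrier in this pair?

In this pair the lower barrier in electronic energy above the separated molecules at ωB97M-V/def2-TZVP//B3LYP-D3(BJ)/def2-SVP in the gas phase goes with the longer C6-O2 distance at the transition state.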